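Reading `CC[CH:1]=[N+:3]=[N-:4].C[C:5](C(=O)C(F)(F)F)=[CH2:8]>>CC[C@@H:1]1[N:3]=[N:4][C@@:5](C)(C(=O)C(F)(F)F)[CH2:8]1` from the left, the diazo carbon C1 carries an ethyl group and one hydrogen, the alkene carbon C5 carries a methyl group and a carbonyl group bearing a trifluoromethyl group, and C8 is a methylene end. As drawn, from left to right, this step is a 1,3-dipolar cycloaddition of a diazo compound to an alkene. The diazo compound `CC[CH:1]=[N+:3]=[N-:4]` is a chain of C1, N3 and N4, with a formal plus charge on N3 and a formal minus charge on N4. The alkene `[CH2:8]=[C:5](C)C(=O)C(F)(F)F` is also a trifluoromethyl ketone, its double bond C8-C5 attached directly to the carbonyl carbon. On the right stands a single neutral molecule, `CC[C@H:1]1[CH2:8][C@:5](C)(C(=O)C(F)(F)F)[N:4]=[N:3]1`, a ring of five atoms: three carbons and two nitrogens. Two bonds form. C1-C8 forms between the diazo carbon and the methylene end of the alkene, and N4-C5 forms between the terminal nitrogen and the alkene carbon that bears the ketone group. C1-N3 drops to a single bond, and C8-C5 drops to a single bond. The formal charges on N3 and N4 are gone on the product side. C5 is a quaternary carbon in the product, with no hydrogen on it. C1 and C5 are stereocentres there, and the drawing fixes a configuration at each. Both reaction energies are taken between the separate, relaxed molecules of the two sides, the reactant side's energy being taken off the product side's; energies, geometries and harmonic frequencies alike come from B3LYP-D3(BJ)/def2-SVP, gas phase; throughout this class two molecules become one. A correction of +4.5 kcal/mol leads from this step's reaction energy of -31.9 kcal/mol in electronic energy to -27.4 kcal/mol with zero-point energy. Every vibration keeps some energy even at absolute zero, its zero-point energy; one molecule made from two has more vibrations than the two had together. Whatever the class, over 22,029 computed steps in which two molecules become one, the largest with 28 non-hydrogen atoms, the corrections centre on a median of +4.5 kcal/mol, with four in five between +3.4 kcal/mol and +5.6 kcal/mol; where no class is known, add 4.5 kcal/mol to the electronic reaction energy and keep a margin of 1.1 kcal/mol. That count is mostly of cycloadditions, though, and a whole class of any kind can lie outside its margin. Among 719 counted steps of this class the median correction is +4.9 kcal/mol; +4.1 kcal/mol to +5.6 kcal/mol holds four in five; the step told here stands inside that range. With the class known, add 4.9 kcal/mol to a further step's electronic reaction energy to get the one with zero-point energy, with a margin of 0.8 kcal/mol (how far that range reaches from its median); the two margins come from how far the corrections scatter; the error of the level itself is in neither. On this step the rule by the count of molecules gives -27.4 kcal/mol, which is the computed value to the tenth. Worked with the class's median, -31.9 kcal/mol plus 4.9 kcal/mol comes to -27.0 kcal/mol, 0.4 kcal/mol from the computed -27.4 kcal/mol, inside the class's margin of 0.8 kcal/mol; here the coarser rule comes nearer.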